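What happens to this amino-substituted allene when it rearranges, and how high is the climb?

Let us begin with the groups on the reacting atoms, as they are drawn in the reaction `C=[C:9]=[C:8](C)[C:3](C)(N)[C:5](=O)O>>C=[C:9]1[C:8](C)([C:5](=O)O)[C:3]1(C)N`. C3 carries a methyl group, an amino group and the carboxyl group, whose carbon is C5, and it is also bonded to C8. C8 carries a methyl group and is doubly bonded to C9, the central carbon of the allene. C9 in turn is doubly bonded to a methylene end.

Now look at the right-hand side. A three-membered ring has appeared, made of C3, C8 and C9, and the methylene end still hangs on C9 by its double bond. C3 keeps its methyl and amino groups, while C8 now holds its methyl group and the carboxyl group. So C3 has traded C5 for C9 and still has four neighbours, C8 has gone from three neighbours to four, and C9 has gone from two to three. The carboxyl group itself is drawn the same on both sides, and so is the amino group.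

Put in terms of bonds, C3-C9 forms, C5-C8 forms, C3-C5 breaks, and C8-C9 drops to a single bond. At the transition state the reacting atoms form a ring of four atoms.

What would one expect from the structures alone? The forecaster pictured a shift of the carboxyl carbon from C3 to C8, with a ring closure behind it, all compressed into one saddle. The forecaster reasoned that the amino group should drive this shift, since the nitrogen lone pair would stabilize the positive character left on C3. The forecaster argued that the ring could only close once the shift had reorganized the pi system. One would then expect C5-C8 to form ahead of C3-C9, with C3-C9 forming mostly beyond the saddle point. The forecaster concluded that the path would run in two stages through one transition state. That transition state was expected to sit late, since the carboxyl carbon would have to be nearly across before the ring could form. The forecaster also expected a very high barrier, since a migrating carbon group and the conversion of a cumulene into a three-membered ring should both cost energy.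

With those expectations on the table, we can walk along the path. Two conventions come along for the walk. The level is B3LYP-D3(BJ)/def2-SVP in the gas phase and the energies are given in electronic energy, unless something else is named; a barrier is counted from the minimum at the reactant end of the path. Also, bond orders are Wiberg bond orders in the IAO basis and charges are IAO charges.

Stop in the middle of the stretch and look at the three distances around the carboxyl carbon and C9. 50% into the stretch of the path in which the bonds change, the electronic energy at B3LYP-D3(BJ)/def2-SVP in the gas phase stands at 67.4 kcal/mol above the minimum at the reactant end of the path; C3-C9 is 2.22 Å long (bond order 0.21), C5-C8 is 1.68 Å long (0.68), C3-C5 is 1.56 Å long (0.83).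

How far along the path does each of the new bonds reach the midpoint of its change? C5-C8 reaches half of its change at 16% of the stretch of the path in which the bonds change, and C3-C9 reaches half of its change at 66% of that stretch. And the bond that breaks? C3-C5 reaches half of its change at 82% of that stretch.

On the sequence of the two new bonds, the blind forecast that C5-C8 would change before C3-C9 along the path holds: along the path C5-C8 changes before C3-C9. The forecast that the path would run in two stages holds: the path runs in two stages through a single transition state, with no minimum between them.

Where does the saddle point sit in all this? The transition state comes at 66% of the stretch of the path in which the bonds change. At the transition state, C3-C9 is further along than C3-C5, and C5-C8 is further along than C3-C5 at the transition state. Regarding its position, the blind forecast that the transition state would be late does not hold: judged by how far the bond changes have come, the transition state is central.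

How high is that saddle? The calculation gives a barrier in electronic energy above the minimum at the reactant end of the path at B3LYP-D3(BJ)/def2-SVP in the gas phase that comes to 74.3 kcal/mol. Beside it stands a barrier in electronic energy above the minimum at the reactant end of the path at ωB97M-V/def2-TZVP//B3LYP-D3(BJ)/def2-SVP in the gas phase that comes to 73.9 kcal/mol. Now for the height: the blind forecast of 62.0 kcal/mol for the barrier in electronic energy above the minimum at the reactant end of the path at B3LYP-D3(BJ)/def2-SVP in the gas phase lies 12.3 kcal/mol under the calculated value.

Next, go to the far edge of the stretch. What remains between C3 and C5 there, and what do the two new bonds look like? 100% into the stretch of the path in which the bonds change, the electronic energy at B3LYP-D3(BJ)/def2-SVP in the gas phase stands at 43.7 kcal/mol above the minimum at the reactant end of the path; C3-C9 is 1.47 Å long (bond order 0.96), C5-C8 is 1.47 Å long (1.03), C3-C5 is 2.11 Å long (0.17). The point at 100% of that stretch is not the path's end: its energy stands 41.7 kcal/mol above the minimum at the product end of the path. The step as a whole has a reaction energy of 2.0 kcal/mol in electronic energy between the minima at the two ends of the path at B3LYP-D3(BJ)/def2-SVP in the gas phase.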